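Read the groups off the drawing, `[H]/N=[C:3](/[N:9]=[CH:6]\C)[N:2](N)N>>C[CH:6]([N:9]=[C:3]=N)[N:2](N)N`: C3 bears a double bond to a terminal nitrogen with one hydrogen, N2 bears two amino groups, and C6 bears a methyl group and one hydrogen. The class of this step gathers steps that start from one molecule, drawn from a public data set and recomputed alike, in each of which, as here, a carbon-nitrogen bond forms, a carbon-nitrogen bond breaks, a carbon-nitrogen single bond becomes a double bond and a carbon-nitrogen double bond becomes a single bond. Of a structure only the changing bonds, and which of them have an atom in common, decide on membership; 10 non-hydrogen atoms is the largest member's size. The starting molecule is an open chain with no ring in it. C3 has three nitrogen neighbours: the terminal one, N2 and N9. N9 is the bridge to the second carbon, joined to C3 by a single bond and to C6 by a double bond. The unit that changes its carbon is N2 with its two amino groups, which passes from C3 across N9 to C6. The N2-C6 bond forms and the N2-C3 bond breaks. C6-N9 drops to a single bond and C3-N9 rises to a double bond. At the saddle point the reacting atoms N2, C3, N9 and C6 form a ring of four atoms. The product is a carbodiimide: C3 now bears two double bonds, one to N9 and one to the terminal nitrogen. C6 is now a saturated carbon with N2 as a new neighbour. Barriers from the minimum at the reactant end of the path, in electronic energy, in the gas phase, on geometries optimised at B3LYP-D3(BJ)/def2-SVP. -1.2 kcal/mol: by so much this step's barrier moves from M06-2X/def2-TZVP, 50.4 kcal/mol, to ωB97M-V/def2-TZVP, 49.2 kcal/mol. Eight of ten of the 116 steps of its class computed alike show a move between -2.4 kcal/mol and -0.6 kcal/mol, with a median of -1.6 kcal/mol: this step lies inside that span. What to allow for on a next step of this class computed alike: 1.0 kcal/mol around the barrier at M06-2X/def2-TZVP with the class's median added, as in eight of ten or more of these steps. With nothing added this step's barriers at M06-2X/def2-TZVP and at ωB97M-V/def2-TZVP lie 1.2 kcal/mol apart; the sum with the median, 48.8 kcal/mol, is 0.4 kcal/mol off, within the allowance. This step belongs to the 116 steps counted.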